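The structures as drawn: `c1c(/C=c2\c(=O)n(C[CH:9]=[CH2:3])/c(c([nH]2)=O)=C/c2ccccc2OC)c(ccc1)F.C1C([C:8]#[N+:1][O-:6])CCCC1>>C1CCCC(C1)[C:8]1=[N:1][O:6][C@H:9]([CH2:3]1)Cn1c(=O)/c([nH]c(=O)/c1=C\c1c(OC)cccc1)=C\c1ccccc1F`. On the left, the substrate carries an allyl group on a ring nitrogen, with C9 as the internal alkene carbon and C3 as the terminal one. In the cyclohexyl nitrile oxide, C8 bears the cyclohexyl group and is triply bonded to N1, and N1 is bonded to O6. On the right, C3-C8 and C9-O6 are new bonds, C3-C9 falls to a single bond and C8-N1 is drawn as a double bond. The product holds a new five-membered ring.

The reaction is a cycloaddition of a nitrile oxide to a terminal alkene.

How high should the barrier be, and how long should the forming bonds be at the saddle point? The forecaster was given the structures, the changing bonds, the method and the questions, but no number. The forecaster judged the alkene essentially unactivated. The forecaster reasoned that the ring would act on it mainly through a mild inductive withdrawal, since a methylene separates the ring nitrogen from the alkene. The forecaster argued that the large substrate would offer a polarisable surface. The forecaster reasoned that dispersion contact among the cyclohexyl group, the nitrile oxide and the ring should lower the transition state.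

The forecaster expected C3-C8 to be the shorter of the forming bonds because the terminal carbon should be the more accessible site and carbon-carbon overlap should be stronger. The forecaster expected C9-O6 to be the longer one, since the oxygen end should approach the more substituted carbon.

What kind of calculation answers these questions? The source of the energies and geometries is OrbMol v2, which is a neural network potential. The potential aims to copy ωB97M-V/def2-TZVPD. A small network trained on like steps at the potential's target DFT level corrected geometries and energies alike. The measure is gas-phase electronic energy, from the isolated molecules.

How high is the climb? The two reactants face an activation barrier of 14.4 kcal/mol. The blind forecast of 10.0 kcal/mol for the barrier lies 4.4 kcal/mol under the calculated value. The path was followed from one initial conformer.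

What separates the two sides? The balance of the step is a -47.5 kcal/mol reaction energy, between the isolated, relaxed molecules of the two sides.

Next come the bonds themselves. GFN2-xTB supplied the Wiberg bond orders and the charges. How far have they changed at the transition state? The forming pair shows a bond order of 0.27 for C3-C8 in the transition state and a bond order of 0.19 for C9-O6. The same structure has a bond order of 1.68 for C3-C9, a bond order of 2.10 for C8-N1 and a bond order of 1.36 for N1-O6.

And the charge between the two molecules? The substrate has given up electron density at the transition state, and the cyclohexyl nitrile oxide has taken up electron density at the saddle point.

What remains is the distance across each forming bond. The product has C3-C8 measuring 1.51 Å in the path's last minimum and a C9-O6 distance of 1.44 Å at the product end.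

At the transition state, the carbon-carbon contact comes to a C3-C8 distance of 2.15 Å at the saddle point. The forecast of 2.25 Å for C3-C8 is 0.10 Å longer than the calculated value.

For the carbon-oxygen contact, the computed structure has C9-O6 of length 2.29 Å at the saddle point. The forecast of 2.42 Å for C9-O6 is 0.13 Å longer than the calculated value.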